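Let's start with the drawing, because everything today comes from it: `CCC(=O)c1cc[n:3]cc1.C[C:6](=[O:9])[O:2][OH:4]>>CCC(=O)c1cc[n+:3]([O-:4])cc1.C[C:6]([OH:9])=[O:2]`. Look at what sits on the reacting atoms. N3 is a ring nitrogen with a ring carbon on each side, and the ring carbon opposite N3 carries a propanoyl group. In the second molecule, O4 carries H4 and is bonded to O2. O2 is bonded to C6, and C6 holds the doubly bonded O9 and a methyl group.

What do you see change on the right-hand side? N3-O4 forms, H4-O9 forms, O4-H4 breaks and O4-O2 breaks. So two bonds form and two break. O2-C6 rises to a double bond, and C6-O9 drops to a single bond.

As drawn, from left to right, this step is an oxidation of a pyridine at nitrogen to its N-oxide by a peracid.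

Three questions are open for you. How high is the saddle point between these two ends? Does that height change when you change the kind of energy you quote? And where does the step lead?

Before any number, settle the convention: barriers are counted from the separated molecules; unless something else is named they are given in electronic energy, in the gas phase, at ωB97M-V/def2-TZVP//B3LYP-D3(BJ)/def2-SVP. On that footing, the calculation gives a 25.1 kcal/mol barrier at ωB97M-V/def2-TZVP//B3LYP-D3(BJ)/def2-SVP in the gas phase, in electronic energy, above the separated molecules.

Is that the barrier? It is one correct answer, and the same saddle point can be quoted in other kinds of energy. Walk through them with me, one term at a time.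

Zero-point energy is the vibrational energy that a molecule keeps even in its lowest quantum state. Put it in, and you have a 25.0 kcal/mol barrier at ωB97M-V/def2-TZVP//B3LYP-D3(BJ)/def2-SVP in the gas phase, in electronic energy with zero-point energy, above the separated molecules. Enthalpy is the next term, and with it you read a 25.1 kcal/mol barrier at ωB97M-V/def2-TZVP//B3LYP-D3(BJ)/def2-SVP in the gas phase, in enthalpy, above the separated molecules.

Now free energy: the saddle point carries a 35.4 kcal/mol barrier at ωB97M-V/def2-TZVP//B3LYP-D3(BJ)/def2-SVP in the gas phase, in free energy (harmonic, 1 atm), above the separated molecules. What about the low modes? Their treatment brings you to a 37.4 kcal/mol barrier at ωB97M-V/def2-TZVP//B3LYP-D3(BJ)/def2-SVP in the gas phase, in free energy (low modes after Grimme, 1 atm), above the separated molecules.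

One choice remains, the standard state. Change it with the harmonic treatment and you reach a 33.5 kcal/mol barrier at ωB97M-V/def2-TZVP//B3LYP-D3(BJ)/def2-SVP in the gas phase, in free energy (harmonic, 1 M), above the separated molecules. Change it with the low modes after Grimme and you reach a 35.5 kcal/mol barrier at ωB97M-V/def2-TZVP//B3LYP-D3(BJ)/def2-SVP in the gas phase, in free energy (low modes after Grimme, 1 M), above the separated molecules. Across that whole walk, the barrier, counted from the separated molecules, rises by 10.4 kcal/mol when free energy (low modes after Grimme, 1 M) takes the place of electronic energy at B3LYP-D3(BJ)/def2-SVP in the gas phase.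

Where does the step lead? The path ends with a reaction energy of -28.0 kcal/mol at ωB97M-V/def2-TZVP//B3LYP-D3(BJ)/def2-SVP in the gas phase, in electronic energy, between the minima at the two ends of the path. The same path carries a reaction energy of -31.1 kcal/mol at B3LYP-D3(BJ)/def2-SVP in the gas phase, in electronic energy, between the minima at the two ends of the path.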